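A: Here is the step: `COC(=O)[C@@]1(NC(C)=O)C[C@@H:5]2[N:1]=[N:6][C@H:3]1[CH:8]=[N:4]2>>COC(=O)[C@@]1(NC(C)=O)C[CH:5]=[N:4][CH:8]=[CH:3]1.[N:6]#[N:1]`. C3 stands next to a ring carbon that carries the methyl ester group and the acetamido group; C3 itself bears C8 and N6. C5 stands next to a methylene carbon and bears N1 and N4.

B: So neither reacting carbon carries those two groups itself?

A: Correct. They sit one atom away from C3, and on the ring carbon beyond the methylene as seen from C5.

B: What has to change in the drawing?

A: C3-N6 breaks and N1-C5 breaks. N6-N1 leaves as dinitrogen. N6-N1 rises to a triple bond, C3-C8 rises to a double bond, C5-N4 rises to a double bond, and N4-C8 drops to a single bond. A ring of six atoms remains: C3, C8, N4, C5, the methylene carbon and the substituted carbon.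

The step drawn here, read from left to right, is a retro-Diels-Alder loss of dinitrogen from the bridged adduct of an azine and an alkene or allene.

B: Where do the structures come from?

A: The saddle point and the minima on both sides were optimised at B3LYP-D3(BJ)/def2-SVP. The other levels are single points on those structures.

B: Then two things are open. How far does the barrier differ from level to level, and what does the reaction energy come to at each?

A: The setting, unless another is named: electronic energy, B3LYP-D3(BJ)/def2-SVP, the gas phase, with a barrier measured from the reactant at its lowest located minimum.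

B: What does going to B3LYP-D3(BJ)/def2-TZVP do to the barrier?

A: From B3LYP-D3(BJ)/def2-SVP to B3LYP-D3(BJ)/def2-TZVP//B3LYP-D3(BJ)/def2-SVP the barrier, counted from the reactant at its lowest located minimum, falls by 1.1 kcal/mol; both barriers are in electronic energy in the gas phase.

B: And M06-2X/6-311+G(d,p)?

A: From B3LYP-D3(BJ)/def2-SVP to M06-2X/6-311+G(d,p)//B3LYP-D3(BJ)/def2-SVP the barrier, counted from the reactant at its lowest located minimum, rises by 2.7 kcal/mol; both barriers are in electronic energy in the gas phase.

B: And ωB97M-V/def2-TZVP?

A: From B3LYP-D3(BJ)/def2-SVP to ωB97M-V/def2-TZVP//B3LYP-D3(BJ)/def2-SVP the barrier, counted from the reactant at its lowest located minimum, rises by 3.9 kcal/mol; both barriers are in electronic energy in the gas phase.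

B: How high is the barrier itself at each of these levels?

A: Keeping the structures of the saddle point and of the minima on both sides as B3LYP-D3(BJ)/def2-SVP gave them, the barrier in electronic energy above the reactant at its lowest located minimum in the gas phase is 7.0 kcal/mol at B3LYP-D3(BJ)/def2-SVP, 5.9 kcal/mol at B3LYP-D3(BJ)/def2-TZVP, 9.7 kcal/mol at M06-2X/6-311+G(d,p) and 10.9 kcal/mol at ωB97M-V/def2-TZVP.

B: Now the reaction energies, in the same order of levels. What stands at the start of that list?

A: The loss of dinitrogen from `COC(=O)[C@@]1(NC(C)=O)C[C@H]2N=C[C@@H]1N=N2` carries a reaction energy that comes to -31.5 kcal/mol between the separate, relaxed molecules of the two sides, in electronic energy at B3LYP-D3(BJ)/def2-SVP in the gas phase. Next comes a reaction energy that comes to -37.7 kcal/mol between the separate, relaxed molecules of the two sides, in electronic energy at B3LYP-D3(BJ)/def2-TZVP//B3LYP-D3(BJ)/def2-SVP in the gas phase.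

B: And the remaining two?

A: The third entry is a reaction energy that comes to -35.2 kcal/mol between the separate, relaxed molecules of the two sides, in electronic energy at M06-2X/6-311+G(d,p)//B3LYP-D3(BJ)/def2-SVP in the gas phase. The calculation closes with a reaction energy that comes to -34.7 kcal/mol between the separate, relaxed molecules of the two sides, in electronic energy at ωB97M-V/def2-TZVP//B3LYP-D3(BJ)/def2-SVP in the gas phase.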